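Start with what sits on and next to the reacting atoms in `CC1(C)[C@@H](C#N)[C@@H:9]2[C:8](=O)[O:6][C@H:2]1[CH:5]=[CH:4]2>>O=[C:8]=[O:6].CC1(C)[C@@H](C#N)[CH:9]=[CH:4][CH:5]=[CH:2]1`. The step drawn here, read from left to right, is a retro-Diels-Alder loss of carbon dioxide from the bicyclic adduct of a 2-pyrone and an alkene.

The reactant is a bicycle with two bridgehead carbons, C9 and C2, each bearing one hydrogen. Three bridges join them. The lactone bridge runs from C9 through the carbonyl carbon C8 and the ring oxygen O6 to C2. The alkene bridge runs from C9 through C4 and C5 to C2, with the double bond between C4 and C5, and each of these two carbons bears one hydrogen. The third bridge holds no reacting atom. From C9 it reaches a carbon bearing a cyano group and a hydrogen, then a carbon bearing two methyl groups, and that carbon is bonded to C2. So the cyano group sits one carbon away from C9, and the two methyl groups sit one carbon away from C2. Any two of the three bridges make a six-membered ring.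

Two bonds break: C9-C8 and C2-O6. That frees the whole lactone bridge as one unit. C8 keeps its carbonyl oxygen, O6-C8 rises to a double bond, and the unit leaves as `O=C=O`. In the alkene bridge, C4-C5 drops to a single bond. C9-C4 rises to a double bond. C5-C2 rises to a double bond.

What remains is `CC1(C)[CH:2]=[CH:5][CH:4]=[CH:9][C@@H]1C#N`, a single six-membered carbon ring with a diene running from C9 to C2, each of its four carbons bearing one hydrogen. The cyano carbon, still a stereocentre as drawn, now stands on the diene end C9, and the dimethyl carbon on the diene end C2.

Counted from the reactant at its lowest located minimum; in this class one molecule passes through the saddle point; all at B3LYP-D3(BJ)/def2-SVP, geometries and harmonic frequencies too, as an ideal gas at 298.15 K and 1 atm. From electronic to Gibbs free energy a barrier adds three changes: zero-point energy, thermal enthalpy, and entropy times minus the temperature. The barrier goes from 33.6 kcal/mol in electronic energy to 30.4 kcal/mol in free energy: by -3.2 kcal/mol. The entropy term alone comes to -1.0 kcal/mol: a single molecule keeps its translation and nearly all its rotation on the way to the saddle point. 59 reactions of the class are counted: their median correction is -3.1 kcal/mol, and four of five run from -3.6 kcal/mol to -2.7 kcal/mol; here it lies inside that range. A margin of 0.5 kcal/mol around the electronic barrier less 3.1 kcal/mol took in at least four in five of these reactions: keep it for a further reaction. Here: 30.5 kcal/mol with the median correction, 30.4 kcal/mol by the calculation: 0.1 kcal/mol apart, inside the margin.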